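Notes on one ring closure. What the forecaster could see: the structures, the bonds that change, the setting of the calculation. What it could not see: any computed number.

The step as drawn: `O[C@H]1[C@H](O)[C@@H](O)[C@@H](O[C@@H]1CO)O[C@@H]1[C@@H](CO)[N:7](C[C@H]([C@H]1O)O)CCC[CH2:6][Br:4]>>[CH2:6]1CCC[N+:7]12[C@@H]([C@@H](O[C@H]1[C@H](O)[C@H]([C@@H]([C@H](O1)CO)O)O)[C@H](O)[C@H](O)C2)CO.[Br-:4]`. In kind, the step is a displacement of bromide by an amine of the same chain, which closes a ring.

Reading the drawing: the reactant holds two six-membered rings joined through an oxygen, and the ring with the amine nitrogen bears a four-carbon chain that ends in bromine. N7-C6 forms and C6-Br4 breaks. The product gains a new five-membered ring. N7 carries a formal positive charge there, and Br4 leaves as bromide.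

The forecaster reasoned that a neutral reactant giving a cation and an anion in the gas phase would face a costly barrier. It thought the short tether would ease this with only a few rotors to freeze. Bromide should also leave readily from its fairly weak bond to carbon. The hydroxyl groups of both rings should reach the departing bromide through weak contacts, and the nearby ammonium centre should hold it as a tight ion pair. The forecaster assumed that some of those contacts would be present in the reactant as well. The forecaster judged N7 a hindered nucleophile next to the branched ring carbon bearing the hydroxymethyl group. It also expected the attack angle in a five-membered closure to fall short of linear. The forecaster concluded that these effects would balance out at one figure for the barrier. It reasoned that a transition state in the gas phase would need much charge before the ion pair could help. It expected a strongly stretched C6-Br4 and a fairly advanced N7-C6 at that point.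

Now the calculation. A neural network potential named OrbMol v2 gave structures and energies. The scale is gas-phase free energy (298 K, 1 atm, low modes treated after Grimme), from the minimum at the start of the path.

The calculation puts the step at a barrier of 20.0 kcal/mol. The blind forecast of 21.0 kcal/mol for the barrier ended up 1.0 kcal/mol too high. For the step as a whole there is a -4.7 kcal/mol reaction energy from start to end of the path, with the products together as an ion pair. The path began from a single initial conformer.

On to the bonds. Bond orders are Wiberg values, computed with GFN2-xTB. The saddle point carries a bond order of 0.29 for N7-C6 in the transition state and a bond order of 0.54 for C6-Br4. For reference, the optimised minima give a C6-Br4 distance of 1.96 Å at the path's reactant end and N7-C6 at 1.52 Å at the path's end.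

The bond that forms comes out with N7-C6 measuring 2.15 Å in the transition structure. The forecast of 2.08 Å for N7-C6 came out 0.07 Å too short. The bond that breaks shows C6-Br4 of length 2.55 Å at the saddle. The forecast of 2.55 Å for C6-Br4 proved right to the printed digit. The potential stands in for ωB97M-V in def2-TZVPD.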